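In `C[CH:2]=[N+:5]=[N-:8]`, C2 carries a methyl group and a hydrogen and is bonded to N5, the central nitrogen with the formal positive charge, while the terminal N8 bears the formal negative charge. In `COc1ccc(C[C:1]#[CH:7])cc1`, C7 is the alkyne end with its hydrogen, and C1 carries a methylene group that leads to a benzene ring with a methoxy group para to that methylene. The whole step is drawn as `C[CH:2]=[N+:5]=[N-:8].COc1ccc(C[C:1]#[CH:7])cc1>>COc1ccc(C[C:1]2=[CH:7][C@H:2](C)[N:5]=[N:8]2)cc1`. As drawn, from left to right, this step is a 1,3-dipolar cycloaddition of a diazo compound to an alkyne. Two bonds form, C2-C7 and N8-C1, and C2-N5 drops to a single bond. C7-C1, drawn as a triple bond in the alkyne, is drawn as a double bond in the product. In the product, C1, C7, C2, N5 and N8 make up a ring of five atoms.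

The saddle point and the minima on both sides were optimised at B3LYP-D3(BJ)/def2-SVP in gas phase. At the saddle point the reacting atoms form a ring of five atoms. Every other level named here is a single point on those structures. How high is the barrier, what energy separates the two sides, and how far do these numbers differ from level to level? For the energies that come next, unless something else is named, barriers are counted from the separated molecules and given in electronic energy, in the gas phase, at B3LYP-D3(BJ)/def2-SVP. The calculation puts the step at a barrier of 11.4 kcal/mol at B3LYP-D3(BJ)/def2-SVP in the gas phase, in electronic energy, above the separated molecules. It comes with a -57.9 kcal/mol reaction energy at B3LYP-D3(BJ)/def2-SVP in the gas phase, in electronic energy, between the separate, relaxed molecules of the two sides.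

The next two levels stay with the same family of functional and use other basis sets. The first of them yields a barrier of 15.3 kcal/mol at B3LYP/6-31G(d)//B3LYP-D3(BJ)/def2-SVP in the gas phase, in electronic energy, above the separated molecules. The same structures here carry a -55.8 kcal/mol reaction energy at B3LYP/6-31G(d)//B3LYP-D3(BJ)/def2-SVP in the gas phase, in electronic energy, between the separate, relaxed molecules of the two sides. Going from B3LYP-D3(BJ)/def2-SVP to B3LYP/6-31G(d)//B3LYP-D3(BJ)/def2-SVP, in electronic energy in the gas phase, raises the barrier, counted from the separated molecules, by 3.9 kcal/mol. The second of them yields a barrier of 13.2 kcal/mol at B3LYP-D3(BJ)/def2-TZVP//B3LYP-D3(BJ)/def2-SVP in the gas phase, in electronic energy, above the separated molecules. Its companion value is a -53.4 kcal/mol reaction energy at B3LYP-D3(BJ)/def2-TZVP//B3LYP-D3(BJ)/def2-SVP in the gas phase, in electronic energy, between the separate, relaxed molecules of the two sides. Going from B3LYP-D3(BJ)/def2-SVP to B3LYP-D3(BJ)/def2-TZVP//B3LYP-D3(BJ)/def2-SVP, in electronic energy in the gas phase, raises the barrier, counted from the separated molecules, by 1.8 kcal/mol.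

Three further levels change the functional and keep the basis set of that last single point. What do they give for this saddle point? The first of the three yields a barrier of 12.3 kcal/mol at PBE0-D3(BJ)/def2-TZVP//B3LYP-D3(BJ)/def2-SVP in the gas phase, in electronic energy, above the separated molecules. Beside it stands a -63.6 kcal/mol reaction energy at PBE0-D3(BJ)/def2-TZVP//B3LYP-D3(BJ)/def2-SVP in the gas phase, in electronic energy, between the separate, relaxed molecules of the two sides. Going from B3LYP-D3(BJ)/def2-SVP to PBE0-D3(BJ)/def2-TZVP//B3LYP-D3(BJ)/def2-SVP, in electronic energy in the gas phase, moves the barrier, counted from the separated molecules, by 0.9 kcal/mol: the two values count as about the same. The second yields a barrier of 16.4 kcal/mol at ωB97X-D/def2-TZVP//B3LYP-D3(BJ)/def2-SVP in the gas phase, in electronic energy, above the separated molecules. Beside it stands a -59.6 kcal/mol reaction energy at ωB97X-D/def2-TZVP//B3LYP-D3(BJ)/def2-SVP in the gas phase, in electronic energy, between the separate, relaxed molecules of the two sides. Going from B3LYP-D3(BJ)/def2-SVP to ωB97X-D/def2-TZVP//B3LYP-D3(BJ)/def2-SVP, in electronic energy in the gas phase, raises the barrier, counted from the separated molecules, by 5.0 kcal/mol. The third yields a barrier of 14.6 kcal/mol at ωB97M-V/def2-TZVP//B3LYP-D3(BJ)/def2-SVP in the gas phase, in electronic energy, above the separated molecules. Beside it stands a -60.9 kcal/mol reaction energy at ωB97M-V/def2-TZVP//B3LYP-D3(BJ)/def2-SVP in the gas phase, in electronic energy, between the separate, relaxed molecules of the two sides. Going from B3LYP-D3(BJ)/def2-SVP to ωB97M-V/def2-TZVP//B3LYP-D3(BJ)/def2-SVP, in electronic energy in the gas phase, raises the barrier, counted from the separated molecules, by 3.2 kcal/mol.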